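The forecaster's first thought would be about which end of one molecule meets which end of the other. Here is the drawing: `C[C:6]#[N+:1][N-:5]c1ccccc1.CO[CH:7]=[CH2:9]>>CO[C@@H:7]1[C:6](C)=[N:1][N:5](c2ccccc2)[CH2:9]1`. As drawn, from left to right, this step is a 1,3-dipolar cycloaddition of a nitrile imine to an alkene. Partner A is `C[C:6]#[N+:1][N-:5]c1ccccc1`, which bears N1, N5 and C6, and partner B is `[CH2:9]=[CH:7]OC`, which bears C7 and C9.

I read the drawing atom by atom. C6 bears a methyl group. N5 bears a phenyl group and a formal minus. N1 stands between C6 and N5 and carries a formal plus. C6 and N5 are the two ends of partner A. C7 bears a methoxy group, and C9 is a methylene end. Two bonds form: C6-C7 and N5-C9. C6-N1 is drawn triple on the left and double on the right. C7-C9 drops to a single bond. The product is drawn with a five-membered ring. That much I can commit to from the drawing alone.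

Now the reasoning from the structures. The forecaster pictured partner B as an electron-rich alkene with its nucleophilic end at C9. It thought that C7 would be the less nucleophilic end. It reasoned that C6 should be the electrophilic site of partner A. The forecaster concluded that the drawn pairing would join that site to the weaker alkene end. Crossed orbital coefficients should raise the barrier somewhat. The forecaster judged that the step should still be accessible. It expected the climb to start from a weakly bound complex of the two partners.

Then the geometry. The forecaster reasoned that C6 should be the more strongly interacting end. It expected C6-C7 to be the shorter forming bond, because it mistakenly thought that carbon-carbon bonding distances should be shorter, though a carbon-carbon single bond is normally longer than a carbon-nitrogen one. It expected N5-C9 to lag, since C9 should push density into a nitrogen that is already rich in it. The forecaster reasoned that both distances should stay longer than the final ring bonds. It concluded that the transition state should be early, with an exothermic ring closure behind it.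

I turn to the calculation. Unless something else is named, an energy here is an electronic energy with zero-point energy at ωB97M-V/def2-TZVP on geometries from B3LYP-D3(BJ)/def2-SVP in the gas phase and a barrier is counted from the complex of the two partners. The bond orders are of Wiberg's kind, in the IAO basis and the charges are IAO charges, at B3LYP-D3(BJ)/def2-SVP.

What do the frontier orbitals look like? Partner A has the HOMO of partner A at -5.4 eV at B3LYP-D3(BJ)/def2-SVP and the LUMO of partner A at -1.0 eV at B3LYP-D3(BJ)/def2-SVP. Partner B has the HOMO of partner B at -6.3 eV at B3LYP-D3(BJ)/def2-SVP and the LUMO of partner B at 0.9 eV at B3LYP-D3(BJ)/def2-SVP. I set the two pairings side by side: the gap from the HOMO of partner B to the LUMO of partner A at B3LYP-D3(BJ)/def2-SVP, 5.4 eV, is smaller than the gap from the HOMO of partner A to the LUMO of partner B at B3LYP-D3(BJ)/def2-SVP, 6.3 eV.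

Next, the cost of reaching the top. Partner A pays 14.5 kcal/mol of electronic energy to distort partner A into its transition-state shape at B3LYP-D3(BJ)/def2-SVP in the gas phase. Partner B pays 4.9 kcal/mol of electronic energy to distort partner B into its transition-state shape at B3LYP-D3(BJ)/def2-SVP in the gas phase. Against both stands an electronic interaction energy of -14.0 kcal/mol between the two distorted partners at the transition state at B3LYP-D3(BJ)/def2-SVP in the gas phase. I check the books: the 14.5 kcal/mol of electronic energy to distort partner A, the 4.9 kcal/mol of electronic energy to distort partner B and the electronic interaction energy of -14.0 kcal/mol between them add up to the barrier of 5.4 kcal/mol in electronic energy above the separated molecules at B3LYP-D3(BJ)/def2-SVP in the gas phase.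

How high is the climb from the complex? The calculation arrives at a 15.6 kcal/mol barrier above the complex of the two partners, in electronic energy with zero-point energy at ωB97M-V/def2-TZVP//B3LYP-D3(BJ)/def2-SVP in the gas phase. The blind forecast of 12.0 kcal/mol for the barrier in electronic energy with zero-point energy above the complex of the two partners at ωB97M-V/def2-TZVP//B3LYP-D3(BJ)/def2-SVP in the gas phase proved 3.6 kcal/mol too low. Past the top comes a -54.2 kcal/mol reaction energy between the minima at the two ends of the path, in electronic energy with zero-point energy at ωB97M-V/def2-TZVP//B3LYP-D3(BJ)/def2-SVP in the gas phase.

Now the geometry at the top. I begin with the carbon-carbon bond. The optimised structure has C6-C7 at 2.22 Å at the transition state. The forecast of 2.25 Å for C6-C7 proved 0.03 Å too long, which counts as a hit. The finished ring has C6-C7 at 1.52 Å at the product end of the path.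

I go on to the nitrogen-carbon bond. Here I find N5-C9 at 2.39 Å at the transition state. The forecast of 2.45 Å for N5-C9 proved 0.06 Å too long, which counts as a hit. The finished ring has N5-C9 at 1.46 Å at the product end of the path.

Lengths are one measure, and bond orders are another. The new bonds stand at a C6-C7 bond order of 0.29 at the transition state and an N5-C9 bond order of 0.23. The old bonds stand at a C6-N1 bond order of 2.07 and a C7-C9 bond order of 1.57. How far has each new bond come? C6-C7 stands at 30% of its change in bond order, and N5-C9 stands at 24% of its change in bond order. On average the two forming bonds stand at 27% of their change in bond order. The path runs in one stage.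

That leaves the look of the saddle point: the blind forecast that the transition state would be early holds: the transition state is early.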